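`FC(F)(F)[C:9]([CH:4]=[CH2:7])=[O:8].C/[CH:1]=[CH:2]\c1ccco1`

Let us start at the board with what sits where. On the ketone, the trifluoromethyl group hangs on the carbonyl carbon C9, which carries O8 and the vinyl unit C4 and C7. On the alkene, C1 carries a methyl group and C2 carries a furan ring, and the two stand cis across the double bond. We write the step out as `FC(F)(F)[C:9]([CH:4]=[CH2:7])=[O:8].C/[CH:1]=[CH:2]\c1ccco1>>C[C@@H:1]1[O:8][C:9](C(F)(F)F)=[CH:4][CH2:7][C@@H:2]1c1ccco1`. As drawn, from left to right, this step is a hetero-Diels-Alder reaction of a heterodiene with an alkene.

C7-C2 forms and O8-C1 forms. The product is a six-membered ring that holds O8. At the transition state the reacting atoms form a ring of six atoms, and the arrangement is exo.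

What should we look for in the climb? The forecaster reasoned that the trifluoromethyl group should pull electron density out of the four-atom unit from O8 to C7. The forecaster expected the furan ring to push density into the alkene. The forecaster thought that this polarization should ease the barrier against a neutral all-carbon case. The cis pair on the alkene was thought to take some of that back.

For the overall energy, the forecaster reasoned that two pi bonds traded for two new single bonds should release energy. The forecaster expected the loss of a carbon-oxygen double bond to give back part of that gain. Methyl and furan on neighbouring ring carbons should cost a little more.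

Now we fix our terms. The setting, unless another is named: electronic energy, ωB97M-V/def2-TZVP//B3LYP-D3(BJ)/def2-SVP, the gas phase, with a barrier measured from the separated molecules. The calculation gives a barrier of 20.3 kcal/mol in electronic energy above the separated molecules at ωB97M-V/def2-TZVP//B3LYP-D3(BJ)/def2-SVP in the gas phase. The blind forecast of 19.0 kcal/mol for the barrier in electronic energy above the separated molecules at ωB97M-V/def2-TZVP//B3LYP-D3(BJ)/def2-SVP in the gas phase proved 1.3 kcal/mol too low, which counts as a hit.

Let us walk through the kinds of energy for this same saddle point. With zero-point energy we write a barrier of 21.8 kcal/mol in electronic energy with zero-point energy above the separated molecules at ωB97M-V/def2-TZVP//B3LYP-D3(BJ)/def2-SVP in the gas phase. Next on the board comes a barrier of 21.0 kcal/mol in enthalpy above the separated molecules at ωB97M-V/def2-TZVP//B3LYP-D3(BJ)/def2-SVP in the gas phase. Moving to free energy, we meet a barrier of 35.5 kcal/mol in free energy (harmonic, 1 atm) above the separated molecules at ωB97M-V/def2-TZVP//B3LYP-D3(BJ)/def2-SVP in the gas phase. The Grimme treatment of the low modes brings a barrier of 36.3 kcal/mol in free energy (low modes after Grimme, 1 atm) above the separated molecules at ωB97M-V/def2-TZVP//B3LYP-D3(BJ)/def2-SVP in the gas phase.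

The standard state of a free energy for dissolved molecules is the reference concentration at which each species is taken to stand. Switching to it, we have a barrier of 33.6 kcal/mol in free energy (harmonic, 1 M) above the separated molecules at ωB97M-V/def2-TZVP//B3LYP-D3(BJ)/def2-SVP in the gas phase. The Grimme treatment there gives a barrier of 34.5 kcal/mol in free energy (low modes after Grimme, 1 M) above the separated molecules at ωB97M-V/def2-TZVP//B3LYP-D3(BJ)/def2-SVP in the gas phase.

We keep the geometries and vary the method: the barrier in electronic energy above the separated molecules in the gas phase, always with the saddle point and the minima on both sides as optimised at B3LYP-D3(BJ)/def2-SVP, comes to 14.4 kcal/mol at B3LYP-D3(BJ)/def2-SVP, 18.1 kcal/mol at B3LYP-D3(BJ)/def2-TZVP, 18.3 kcal/mol at M06-2X/6-311+G(d,p), 15.6 kcal/mol at PBE0-D3(BJ)/def2-TZVP and 20.3 kcal/mol at ωB97M-V/def2-TZVP.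

Solvent comes last on our board. At B3LYP-D3(BJ)/def2-SVP, in electronic energy, the SMD (solvation model based on density) continuum model of acetonitrile in place of the gas phase moves the barrier, counted from the separated molecules, by 0.8 kcal/mol: the two values count as about the same. At B3LYP-D3(BJ)/def2-SVP, in electronic energy, the SMD (solvation model based on density) continuum model of toluene in place of the gas phase moves the barrier, counted from the separated molecules, by 1.0 kcal/mol: the two values count as about the same.

Now to where the step leads. The path ends with a reaction energy that comes to -28.3 kcal/mol in electronic energy between the minima at the two ends of the path at ωB97M-V/def2-TZVP//B3LYP-D3(BJ)/def2-SVP in the gas phase. We also write down a reaction energy that comes to -35.1 kcal/mol in electronic energy between the separate, relaxed molecules of the two sides at ωB97M-V/def2-TZVP//B3LYP-D3(BJ)/def2-SVP in the gas phase. The blind forecast of -24.0 kcal/mol for the reaction energy in electronic energy between the separate, relaxed molecules of the two sides at ωB97M-V/def2-TZVP//B3LYP-D3(BJ)/def2-SVP in the gas phase proved 11.1 kcal/mol too high.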